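`O=[N+:5]([O-])[C:8](C1OCCO1)(C1OCCO1)[C:3](=[O:4])[O-:7]`

A: One bond has to break and none has to form: C3-C8, in `O=[N+:5]([O-])[C:8](C1OCCO1)(C1OCCO1)[C:3](=[O:4])[O-:7]>>[O:4]=[C:3]=[O:7].[O-][N+:5]([O-])=[C:8](C1OCCO1)C1OCCO1`.

B: What is attached to each end of that bond?

A: C3 carries O4 and O7. C8 carries N5 and two rings. Each of those rings has five members, two of them oxygen.

B: And what else differs between the two sides of the drawing?

A: O7-C3 rises to a double bond, C8-N5 rises to a double bond, and the double bond from N5 to oxygen drops to a single bond, in the same step. O4-C3 is drawn double on both sides. With C3-C8 broken, C3 stands with O4 and O7 alone, as `O=C=O`, and C8 stands in `[O-][N+]([O-])=C(C1OCCO1)C1OCCO1`.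

B: Where do the drawn charges go?

A: O7 carries a negative charge on the left and is neutral on the right. The fragment with C8 and N5 carries the net negative charge on the right.

B: Then name the step.

A: The step drawn here, read from left to right, is a loss of carbon dioxide from a nitroacetate anion.

B: That leaves the energies open. How high is the saddle point? How far does that figure move between levels of theory on the same geometries? What does the medium do to it? Where does the path end?

A: Begin with the terms: unless something else is named, barriers are counted from the reactant at its lowest located minimum and given in electronic energy, in a conductor-like polarizable continuum model of water, at ωB97M-V/def2-TZVP//B3LYP-D3(BJ)/ma-def2-SVP (with p functions on hydrogen); the geometries were optimised in that medium too. For the climb to the saddle point, the calculation gives a barrier of 14.6 kcal/mol above the reactant at its lowest located minimum, in electronic energy at ωB97M-V/def2-TZVP//B3LYP-D3(BJ)/ma-def2-SVP (with p functions on hydrogen) in a conductor-like polarizable continuum model of water.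

B: Keep those geometries and change the level. What comes out?

A: In the calculation, with the saddle point and the minima on both sides kept as optimised at B3LYP-D3(BJ)/ma-def2-SVP (with p functions on hydrogen), the barrier in electronic energy above the reactant at its lowest located minimum in a conductor-like polarizable continuum model of water comes to 9.9 kcal/mol at B3LYP-D3(BJ)/ma-def2-SVP (with p functions on hydrogen), 8.3 kcal/mol at B3LYP-D3(BJ)/def2-TZVP, 13.1 kcal/mol at M06-2X/def2-TZVP and 14.6 kcal/mol at ωB97M-V/def2-TZVP.

B: Now the medium. What happens on the way out of the gas-free picture, one continuum at a time?

A: For the first of three media, going from the gas phase to a conductor-like polarizable continuum model of dichloromethane at B3LYP-D3(BJ)/ma-def2-SVP (with p functions on hydrogen), both on the geometries optimised in a conductor-like polarizable continuum model of water, in electronic energy, raises the barrier, counted from the reactant at its lowest located minimum, by 8.3 kcal/mol. For the second, going from the gas phase to a conductor-like polarizable continuum model of acetonitrile at B3LYP-D3(BJ)/ma-def2-SVP (with p functions on hydrogen), both on the geometries optimised in a conductor-like polarizable continuum model of water, in electronic energy, raises the barrier, counted from the reactant at its lowest located minimum, by 9.2 kcal/mol. For the third, going from the gas phase to a conductor-like polarizable continuum model of water at B3LYP-D3(BJ)/ma-def2-SVP (with p functions on hydrogen), both on the geometries optimised in a conductor-like polarizable continuum model of water, in electronic energy, raises the barrier, counted from the reactant at its lowest located minimum, by 9.4 kcal/mol.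

B: And the other end of the path?

A: The step has a reaction energy of 6.1 kcal/mol between the minima at the two ends of the path, in electronic energy at ωB97M-V/def2-TZVP//B3LYP-D3(BJ)/ma-def2-SVP (with p functions on hydrogen) in a conductor-like polarizable continuum model of water. The path also shows a reaction energy of 3.0 kcal/mol between the minima at the two ends of the path, in electronic energy at B3LYP-D3(BJ)/ma-def2-SVP (with p functions on hydrogen) in a conductor-like polarizable continuum model of water.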